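Question: for the step `COC(OC)[C:8](/[CH:2]=[CH:9]\[CH:6]=[CH2:3])=[C:7]=O>>COC(OC)[C:8]1=[CH:2][CH:9]=[CH:6][CH2:3][C:7]1=O`, which bonds change between the labelled atoms, and what barrier does the calculation give?

As drawn, from left to right, this step is a six-electron ring closure of a dienylketene to a cyclohexa-2,4-dienone.

Answer: one bond has to be made, C7-C3, and no bond is broken outright. C7-C8 drops to a single bond, C2-C9 drops to a single bond, and C6-C3 drops to a single bond. C8-C2 rises to a double bond, and C9-C6 rises to a double bond.

The reactant is an open chain of six carbon atoms with C7 and C3 at its two ends. C7 is the ketene carbon: it carries no hydrogen, holds the oxygen by a carbon-oxygen double bond, and is doubly bonded to C8. C8 also carries no hydrogen; it bears the dimethoxymethyl group, a carbon with one hydrogen and two methoxy groups, and it is singly bonded to C2. C2 and C9 each bear one hydrogen, and the double bond between them is drawn cis, with C8 and C6 on the same side. C6 bears one hydrogen, and C3 is a methylene end with two hydrogens. No hydrogen moves in this step, and the bonds within the dimethoxymethyl group stand the same on both sides.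

The new bond C7-C3 closes a six-membered carbon ring. In it C7 is a ketone carbon, C3 is a ring methylene between C6 and C7, and C8 bears the dimethoxymethyl group on its double bond to C2.

Counted from the reactant at its lowest located minimum: electronic energies, gas phase, geometries from B3LYP-D3(BJ)/def2-SVP throughout. From B3LYP-D3(BJ)/def2-SVP to ωB97M-V/def2-TZVP this step's barrier goes from 9.2 kcal/mol to 12.9 kcal/mol: by +3.7 kcal/mol. For that change the class's median is +2.7 kcal/mol over 66 steps computed alike; eight of ten lie between +2.2 kcal/mol and +3.2 kcal/mol; this step lies over the upper end of that span. For a next step of this class computed alike: add the class's median to the barrier at B3LYP-D3(BJ)/def2-SVP and allow for 0.5 kcal/mol: in eight of ten or more of these steps the sum lay that near the barrier at ωB97M-V/def2-TZVP. For this step the sum did not come within the allowance: 11.9 kcal/mol, 1.0 kcal/mol from its barrier at ωB97M-V/def2-TZVP; taken as it is, the barrier at B3LYP-D3(BJ)/def2-SVP misses that at ωB97M-V/def2-TZVP by 3.7 kcal/mol; this step is itself among the 66 steps counted.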